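`O=c1o[cH:2][cH:6][cH:5][c:7]1Cl.CS[C:9]#[CH:3]>>CS[C:9]1=[CH:3][C@:7]2(Cl)C(=O)O[C@H:2]1[CH:6]=[CH:5]2`

`C[c:7]1c(=O)o[cH:2][cH:6][cH:5]1.CS[C:9]#[CH:3]>>CS[C:9]1=[CH:3][C@@:7]2(C)C(=O)O[C@@H:2]1[CH:6]=[CH:5]2`

The two reactions drawn here belong to one class: read from left to right, each is a Diels-Alder reaction of a 2-pyrone with an alkyne.

The chloro member carries a chlorine atom on C7 of its pyrone where the methyl member carries a methyl group, and that is the one change between the two structures. Each pyrone is a six-membered ring holding one oxygen and a carbonyl carbon; C7 stands next to that carbonyl carbon, C2 is bonded to the ring oxygen, and C5 and C6 lie between C7 and C2. The partner in both reactions is one alkyne: C3 carries a hydrogen, and C9 carries a sulfur atom with a methyl group on it. Two bonds form, C7-C3 and C2-C9, and no bond breaks as drawn. Within the pyrone ring, C7-C5 drops to a single bond, C6-C2 drops to a single bond, and C5-C6 rises to a double bond; the alkyne's C3-C9 becomes a double bond. The changed group sits directly on a reacting atom: C7 gains its bond to C3 and keeps the chlorine or methyl group. Each product is a bridged bicyclic lactone: a six-membered carbon ring runs through C7, C3, C9, C2, C6 and C5, and the carbonyl carbon and ring oxygen span C7 and C2.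

The kind of energy and the medium stay the same throughout: electronic energy, in the gas phase; the geometries come from B3LYP-D3(BJ)/def2-SVP for both levels; the zero of both barriers is the separated molecules; at 1.0 kcal/mol or less a gap counts as too close to call. At B3LYP/def2-SVP one finds a barrier of 24.7 kcal/mol for the chloro member and of 25.9 kcal/mol for the methyl member: the two lie 1.2 kcal/mol apart, and the chloro member has the lower barrier. At B3LYP-D3(BJ)/def2-SVP, the chloro member has a barrier of 15.2 kcal/mol and the methyl member one of 16.3 kcal/mol; between the two lies a gap of 1.1 kcal/mol, the chloro member being the lower. Between B3LYP/def2-SVP and B3LYP-D3(BJ)/def2-SVP the two barriers move by -9.5 kcal/mol (the chloro member) and -9.6 kcal/mol (the methyl member); the gap, the methyl member's barrier less the chloro member's, goes from +1.2 kcal/mol to +1.1 kcal/mol: a move of 0.1 kcal/mol. Among 533 counted pairs that 315 reactions of the class form, a single barrier moves by a median of 9.3 kcal/mol, the gap of a pair by a median of 0.9 kcal/mol, signs left aside; eight of ten gaps keep within 2.0 kcal/mol; where the gap is called at B3LYP/def2-SVP, in 329 pairs, the order holds at B3LYP-D3(BJ)/def2-SVP in 238, turns in 6 and is too close to call in 85; the count holds this pair too. Should a further pair of this class come up, the estimate of the gap at B3LYP-D3(BJ)/def2-SVP is the gap at B3LYP/def2-SVP, to within 2.0 kcal/mol in eight cases of ten; the barriers themselves move at least twice as far: 9.3 kcal/mol in the median against 0.9 kcal/mol; none of these numbers says how accurate either level is. Worked on this pair: a move of 0.1 kcal/mol, within the 2.0 kcal/mol that eight of ten keep; and the order stands: the lower barrier is the chloro member's at B3LYP/def2-SVP and at B3LYP-D3(BJ)/def2-SVP.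

How often such an estimate holds was counted on some computed cases of the class; for further cases it may hold less often.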